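A: Read the groups off the drawing, `c1cncc(-c2c3c(n(n2)C)nc(OCc2ccccn2)[cH:1][cH:9]3)c1.[CH3:8]>>C1(OCc2ccccn2)=Nc2n(nc(c2[CH:9][C@H:1]1[CH3:8])-c1cccnc1)C`. C1 and C9 are neighbours in the six-membered ring that holds the ring nitrogen, and each carries one hydrogen. C1 is bonded to the ring carbon bearing the ether oxygen, whose methylene group links to a pyridine ring. C9 is bonded to a ring-fusion carbon shared with the five-membered ring.

B: And the methyl radical? Which bonds change?

A: Its carbon is C8, and C1-C8 forms. C9-C1 drops to a single bond, and in the product C9 carries one hydrogen and the unpaired electron. What happens here is an attack of a small carbon radical on a carbon of a six-membered aromatic ring.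

B: How far apart are C1 and C8 at the saddle point, and how far has the ring bond stretched there?

A: The calculation yields C1-C8 of length 2.20 Å in the transition state, beside a C9-C1 length of 1.39 Å at the saddle.

B: And on the two sides of it?

A: The ring bond has a C9-C1 separation of 1.37 Å at the start of the path and C9-C1 measuring 1.50 Å at the path's product end. The new bond has C1-C8 measuring 1.54 Å at the product end of the path.

B: How high is the climb?

A: For the energies, barriers count from the separate molecules, as gas-phase electronic energy. OrbMol v2 (a neural network potential) provided geometries and energies. The step has a 7.5 kcal/mol barrier. The barrier comes from one initial conformer.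

B: And where does the step finish?

A: It comes out with a reaction energy of -19.9 kcal/mol between the separated, relaxed molecules of both sides. The potential imitates ωB97M-V in def2-TZVPD. To agree with DFT on similar steps, the energy of the separated reactants was raised by four tenths of a kcal/mol.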